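Two bonds have to be made in `[CH:5]#[N+:3][O-:4].C[N:6]=[CH2:7]>>C[N:6]1[CH:5]=[N:3][O:4][CH2:7]1`: C5-N6 and O4-C7. The drawing marks no bond that breaks outright. The triple bond C5-N3 drops to a double bond, and N6-C7 drops to a single bond.

As drawn, from left to right, this step is a 1,3-dipolar cycloaddition of a nitrile oxide to an imine.

What do the two partners bring to the new ring? In `[CH:5]#[N+:3][O-:4]`, C5 carries a hydrogen and stands at the end of the triple bond, N3 bears the positive formal charge and O4 the negative one. In `[CH2:7]=[N:6]C`, N6 carries the methyl group and C7 is a methylene end. Once C5 is joined to N6 and O4 to C7, the chain closes on itself. The product `C[N:6]1[CH:5]=[N:3][O:4][CH2:7]1` has five ring atoms, in the order N6, C5, N3, O4, C7, and it carries no formal charges.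

Where do the structures come from? The saddle point and the minima on both sides were optimised at B3LYP-D3(BJ)/def2-SVP, and at the saddle point the reacting atoms form a ring of five atoms. Each further level in this account is a single point on those geometries.

Two questions are open. How high is the barrier at each level, and what does the reaction energy come to?

Unless something else is named, an energy here is an electronic energy at B3LYP-D3(BJ)/def2-SVP in the gas phase, and a barrier is counted from the separated molecules. For this step the calculation finds a 9.5 kcal/mol barrier in electronic energy above the separated molecules at B3LYP-D3(BJ)/def2-SVP in the gas phase. Between the two sides of the step stands a reaction energy in electronic energy between the separate, relaxed molecules of the two sides at B3LYP-D3(BJ)/def2-SVP in the gas phase that comes to -40.5 kcal/mol.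

What happens when the basis set is exchanged and B3LYP-D3(BJ)/6-31G(d) is used for the single points? The saddle point then carries an 8.2 kcal/mol barrier in electronic energy above the separated molecules at B3LYP-D3(BJ)/6-31G(d)//B3LYP-D3(BJ)/def2-SVP in the gas phase. In numbers, going from B3LYP-D3(BJ)/def2-SVP to B3LYP-D3(BJ)/6-31G(d)//B3LYP-D3(BJ)/def2-SVP, in electronic energy in the gas phase, lowers the barrier, counted from the separated molecules, by 1.3 kcal/mol. The two sides of the step are then separated by a reaction energy in electronic energy between the separate, relaxed molecules of the two sides at B3LYP-D3(BJ)/6-31G(d)//B3LYP-D3(BJ)/def2-SVP in the gas phase that comes to -43.4 kcal/mol.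

The next question concerns M06-2X/6-311+G(d,p): what does the step look like there? Single points give a 13.3 kcal/mol barrier in electronic energy above the separated molecules at M06-2X/6-311+G(d,p)//B3LYP-D3(BJ)/def2-SVP in the gas phase. Set against the starting level, going from B3LYP-D3(BJ)/def2-SVP to M06-2X/6-311+G(d,p)//B3LYP-D3(BJ)/def2-SVP, in electronic energy in the gas phase, raises the barrier, counted from the separated molecules, by 3.8 kcal/mol. For the ring product, the single points yield a reaction energy in electronic energy between the separate, relaxed molecules of the two sides at M06-2X/6-311+G(d,p)//B3LYP-D3(BJ)/def2-SVP in the gas phase that comes to -44.8 kcal/mol.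

That leaves ωB97X-D/6-311+G(d,p). What does it give for this saddle point and for the two sides of the step? The answer for the saddle point is a 13.2 kcal/mol barrier in electronic energy above the separated molecules at ωB97X-D/6-311+G(d,p)//B3LYP-D3(BJ)/def2-SVP in the gas phase. Set against the starting level once again, going from B3LYP-D3(BJ)/def2-SVP to ωB97X-D/6-311+G(d,p)//B3LYP-D3(BJ)/def2-SVP, in electronic energy in the gas phase, raises the barrier, counted from the separated molecules, by 3.7 kcal/mol. The last entry for the ring product is a reaction energy in electronic energy between the separate, relaxed molecules of the two sides at ωB97X-D/6-311+G(d,p)//B3LYP-D3(BJ)/def2-SVP in the gas phase that comes to -43.0 kcal/mol.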